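You asked: for `CC(C)C[S:9][O:5][CH2:6][C:1]#[CH:4]>>CC(C)C[S@:9]([CH:4]=[C:1]=[CH2:6])=[O:5]`, how high is the barrier, how long are the changing bonds at the transition state, and what does that transition state look like?

Looking at these two structures, the forecaster pictured one cyclic event in which the lone pair on S9 would attack C4 while C6-O5 would break.

The step drawn here, read from left to right, is a [2,3]-sigmatropic rearrangement of a propargylic sulfenate to an allenyl sulfoxide.

Before we follow that thought further, let us read the drawing slowly. On the left, S9 carries the isobutyl group and is bonded to O5. O5 is bonded to the methylene carbon C6, C6 is bonded to C1, and C1 is tied by a triple bond to the terminal carbon C4, which still bears its hydrogen. On the right, S9 keeps the isobutyl group and is bonded to C4, O5 is doubly bonded to S9, and the chain C4, C1, C6 has become an allene with C6 as its methylene end. So C4-S9 forms and C6-O5 breaks. The atoms S9, O5, C6, C1 and C4 make up a ring of five atoms at the transition state. Along the way C1-C6 rises to a double bond, O5-S9 rises to a double bond, and C4-C1 goes from a triple bond to a double bond.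

Now back to the reasoning from the structures alone. The forecaster reasoned that the sulfur lone pair would be a good nucleophile toward the alkyne end. It reasoned that oxygen would be a good leaving partner once it could become a sulfoxide oxygen. The forecaster concluded that these two features should keep the barrier down. It expected the isobutyl group to leave the barrier close to that of a plain alkyl sulfenate, since that group should neither donate strongly nor hinder the ring. The forecaster argued that the new sulfur-oxygen double bond should be very strong, and it concluded that the step should be clearly exothermic.

For the geometry, the forecaster expected C4-S9 to be still long at the transition state, since sulfur would be large and the saddle should come before the new bond was well developed. It expected C6-O5 to be stretched substantially but short of broken. The forecaster concluded that the transition state should be early, since the forming bond should be incomplete and the product should be much more stable.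

Now we can take your questions one at a time. Turning to the calculation, the level is ωB97X-D/def2-SVP//B3LYP-D3(BJ)/def2-SVP in the gas phase and the energies are given in electronic energy, unless something else is named; a barrier is counted from the minimum at the reactant end of the path.

How high is the climb? In the calculation, on the geometries optimised at B3LYP-D3(BJ)/def2-SVP, the saddle point's and those of the minima on both sides, the barrier in electronic energy above the minimum at the reactant end of the path in the gas phase comes to 21.7 kcal/mol at B3LYP-D3(BJ)/def2-SVP, 19.7 kcal/mol at B3LYP-D3(BJ)/6-31G(d), 24.4 kcal/mol at M06-2X/def2-TZVP, 16.6 kcal/mol at PBE0-D3(BJ)/def2-TZVP and 27.5 kcal/mol at ωB97X-D/def2-SVP. The blind forecast of 22.0 kcal/mol for the barrier in electronic energy above the minimum at the reactant end of the path at ωB97X-D/def2-SVP//B3LYP-D3(BJ)/def2-SVP in the gas phase was 5.5 kcal/mol too low.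

Does a surrounding solvent change the picture? Going from the gas phase to the SMD (solvation model based on density) continuum model of acetonitrile at B3LYP-D3(BJ)/def2-SVP, in electronic energy, moves the barrier, counted from the reactant at its lowest located minimum, by 0.1 kcal/mol, which counts as about the same. Going from the gas phase to the SMD (solvation model based on density) continuum model of toluene at B3LYP-D3(BJ)/def2-SVP, in electronic energy, moves the barrier, counted from the reactant at its lowest located minimum, by 0.1 kcal/mol, which counts as about the same.

The step as a whole comes with a reaction energy in electronic energy between the minima at the two ends of the path at ωB97X-D/def2-SVP//B3LYP-D3(BJ)/def2-SVP in the gas phase that comes to 6.8 kcal/mol.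

Let us go to the saddle point itself, which carries a single imaginary frequency of 342i cm-1. C6-O5 makes up 76% of the stretching of the two forming and breaking bonds in the imaginary mode, and C4-S9 makes up 24% of the stretching of the two forming and breaking bonds in the imaginary mode.

Your second question was about lengths, so take the bond that forms. The optimised structures have a C4-S9 distance of 1.83 Å at the product end of the path and a C4-S9 distance of 2.28 Å at the transition state. The forecast of 2.40 Å for C4-S9 was 0.12 Å too long, which counts as a hit.

Now the bond that breaks, with a C6-O5 distance of 1.43 Å at the reactant end of the path and a C6-O5 distance of 1.87 Å at the transition state. The forecast of 1.92 Å for C6-O5 was 0.05 Å too long, which counts as a hit.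

Lengths are one ruler, and bond orders are a second one: bond orders are Wiberg bond orders in the IAO basis and charges are IAO charges, at B3LYP-D3(BJ)/def2-SVP. The two bonds we have just followed stand at C4-S9 with a bond order of 0.42 at the transition state and C6-O5 with a bond order of 0.49. Their neighbours in the ring have C1-C6 with a bond order of 1.40, O5-S9 with a bond order of 1.11 and C4-C1 with a bond order of 2.36.

The charges are worth a glance too, each atom beside its own starting value. S9 carries 0.32 e on S9 at the reactant end of the path and 0.68 e on S9 at the transition state. O5 carries -0.50 e on O5 at the reactant end of the path and -0.65 e on O5 at the transition state.

That brings us to your last question. Measured against the two ends of the path, C4-S9 has covered 51% of the way to its product bond order, and C6-O5 has covered 49% of the way to its product bond order. The two forming and breaking bonds have made 50% of their change in bond order on average, with a synchronicity of 0.97 at the transition state. C4-S9 and C6-O5 are about equally far along at the transition state, and along the path the bonds change in one stage.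

As for the position of the transition state along the path, the blind forecast that the transition state would be early does not hold: this is a central transition state. A basis as small as def2-SVP describes oxidised sulfur poorly. On the same geometries the more reliable ωB97M-V/def2-TZVP gives this step a reaction energy of -4.3 kcal/mol. In electronic energy the step is therefore downhill, not uphill. ωB97M-V/def2-TZVP also gives this step a barrier of 22.5 kcal/mol, though there it is not clearly the better level.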